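Look first at what surrounds the reacting atoms in `c1ccc(O[C:3]#[C:2][CH2:7][O:9][CH:5]=[CH2:6])cc1`. C3 carries a phenoxy group and is joined by a triple bond to C2. C2 is bonded to the methylene carbon C7, C7 to the ether oxygen O9, and O9 to the vinyl group made of C5 and C6. Which bonds must change to reach `c1ccc(O[C:3]([CH2:6][CH:5]=[O:9])=[C:2]=[CH2:7])cc1`? C6-C3 forms and O9-C7 breaks. C5-O9 rises to a double bond, and so you get an aldehyde. C7-C2 rises to a double bond, C2-C3 drops from a triple to a double bond, and C6-C5 drops to a single bond. At the transition state the reacting atoms form a ring of six atoms.

What would you say about the energies with the structures alone in front of you? The forecaster reasoned that the alkyne would have to bend toward the shape of an allene on the way, and it reasoned that this should make the shift harder than that of an all-alkene ether. The forecaster thought that the phenoxy group on C3 could steady some positive character there while the carbon-oxygen bond at C7 loosens. For the reaction energy, the forecaster argued that trading the vinyl ether for an aldehyde should pay well, while it judged that turning the alkyne into an allene would take some of that gain back.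

Now you need a convention for the numbers: energies are given in electronic energy at ωB97M-V/def2-TZVP//B3LYP-D3(BJ)/def2-SVP in the gas phase, unless something else is named, and a barrier is counted from the reactant at its lowest located minimum. For this rearrangement the calculation finds a 28.8 kcal/mol barrier in electronic energy above the reactant at its lowest located minimum at ωB97M-V/def2-TZVP//B3LYP-D3(BJ)/def2-SVP in the gas phase. On the height of the saddle point, the blind forecast of 27.0 kcal/mol for the barrier in electronic energy above the reactant at its lowest located minimum at ωB97M-V/def2-TZVP//B3LYP-D3(BJ)/def2-SVP in the gas phase lies 1.8 kcal/mol under the calculated value and counts as a hit.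

Is that the only number you can call the barrier? You can walk through the kinds of energy one at a time. Zero-point energy is the vibrational energy that a molecule keeps even in its lowest vibrational state. With it included you have a 27.0 kcal/mol barrier in electronic energy with zero-point energy above the reactant at its lowest located minimum at ωB97M-V/def2-TZVP//B3LYP-D3(BJ)/def2-SVP in the gas phase. The next kind is enthalpy, and going from electronic energy to enthalpy at B3LYP-D3(BJ)/def2-SVP in the gas phase lowers the barrier, counted from the reactant at its lowest located minimum, by 2.1 kcal/mol. Then comes free energy, where the same saddle point stands as a 27.7 kcal/mol barrier in free energy (harmonic, 1 atm) above the reactant at its lowest located minimum at ωB97M-V/def2-TZVP//B3LYP-D3(BJ)/def2-SVP in the gas phase. What happens when the low modes are treated differently? You then read a 27.6 kcal/mol barrier in free energy (low modes after Grimme, 1 atm) above the reactant at its lowest located minimum at ωB97M-V/def2-TZVP//B3LYP-D3(BJ)/def2-SVP in the gas phase. Changing the standard state leaves you with a 27.6 kcal/mol barrier in free energy (low modes after Grimme, 1 M) above the reactant at its lowest located minimum at ωB97M-V/def2-TZVP//B3LYP-D3(BJ)/def2-SVP in the gas phase.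

And from where do you count? Starting from the other zero, the computed climb is a 28.8 kcal/mol barrier in electronic energy above the minimum at the reactant end of the path at ωB97M-V/def2-TZVP//B3LYP-D3(BJ)/def2-SVP in the gas phase. What remains is the energy of the whole step, computed as a -26.7 kcal/mol reaction energy in electronic energy between the separate, relaxed molecules of the two sides at ωB97M-V/def2-TZVP//B3LYP-D3(BJ)/def2-SVP in the gas phase. The blind forecast of -14.0 kcal/mol for the reaction energy in electronic energy between the separate, relaxed molecules of the two sides at ωB97M-V/def2-TZVP//B3LYP-D3(BJ)/def2-SVP in the gas phase lies 12.7 kcal/mol over the calculated value.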